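Question: for the step `C[C:1]#[N+:4][S-:7].O=C/[CH:9]=[CH:8]/c1ccco1>>C[C:1]1=[N:4][S:7][C@@H:9](C=O)[C@@H:8]1c1ccco1`, how far does the barrier of this one saddle point differ from one level of theory to the next?

Answer: in `C[C:1]#[N+:4][S-:7]`, C1 carries a methyl group and is bonded to N4, which bears the formal positive charge; S7, also bonded to N4, bears the formal negative charge. In `O=C/[CH:9]=[CH:8]/c1ccco1`, C9 carries the aldehyde group and C8 carries the furan ring, attached through the ring carbon next to the ring oxygen. C1 joins C8 and S7 joins C9, so C1-C8 and S7-C9 form as new bonds, and C1, N4, S7, C9 and C8 close a five-membered ring. C8-C9 drops to a single bond, and C1-N4, drawn triple in the reactant, is drawn double in the product. As drawn, from left to right, this step is a 1,3-dipolar cycloaddition of a nitrile sulfide to an alkene. In the transition state, the aldehyde's carbonyl group is s-cis to the reacting C8-C9 double bond.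

The saddle point and the minima on both sides were optimised at B3LYP-D3(BJ)/def2-SVP in the gas phase, and each other level is a single point on those structures. What does each of the other levels do to the barrier? How high is the barrier at each level? And what is the reaction energy at each? Energies are given in electronic energy at B3LYP-D3(BJ)/def2-SVP in the gas phase, unless something else is named, and a barrier is counted from the complex of the two partners.

Start with the level that keeps the basis set of the geometry's own level and changes the functional. Going from B3LYP-D3(BJ)/def2-SVP to ωB97X-D/def2-SVP//B3LYP-D3(BJ)/def2-SVP, in electronic energy in the gas phase, raises the barrier, counted from the complex of the two partners, by 2.2 kcal/mol. The next level keeps that functional and changes the basis set. Going from B3LYP-D3(BJ)/def2-SVP to ωB97X-D/6-311+G(d,p)//B3LYP-D3(BJ)/def2-SVP, in electronic energy in the gas phase, raises the barrier, counted from the complex of the two partners, by 3.0 kcal/mol. The last level keeps this basis set and changes the functional once more. Going from B3LYP-D3(BJ)/def2-SVP to M06-2X/6-311+G(d,p)//B3LYP-D3(BJ)/def2-SVP, in electronic energy in the gas phase, raises the barrier, counted from the complex of the two partners, by 3.3 kcal/mol.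

Now the barriers themselves, in the same order. The starting value is a barrier of 11.0 kcal/mol in electronic energy above the complex of the two partners at B3LYP-D3(BJ)/def2-SVP in the gas phase. Then comes a barrier of 13.2 kcal/mol in electronic energy above the complex of the two partners at ωB97X-D/def2-SVP//B3LYP-D3(BJ)/def2-SVP in the gas phase. Next stands a barrier of 14.1 kcal/mol in electronic energy above the complex of the two partners at ωB97X-D/6-311+G(d,p)//B3LYP-D3(BJ)/def2-SVP in the gas phase. The series closes with a barrier of 14.3 kcal/mol in electronic energy above the complex of the two partners at M06-2X/6-311+G(d,p)//B3LYP-D3(BJ)/def2-SVP in the gas phase.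

The two ends of the path remain, again in the same order of levels. The calculation starts with a -25.3 kcal/mol reaction energy in electronic energy between the minima at the two ends of the path at B3LYP-D3(BJ)/def2-SVP in the gas phase. Then comes a -34.6 kcal/mol reaction energy in electronic energy between the minima at the two ends of the path at ωB97X-D/def2-SVP//B3LYP-D3(BJ)/def2-SVP in the gas phase. Next stands a -33.9 kcal/mol reaction energy in electronic energy between the minima at the two ends of the path at ωB97X-D/6-311+G(d,p)//B3LYP-D3(BJ)/def2-SVP in the gas phase. The series closes with a -31.1 kcal/mol reaction energy in electronic energy between the minima at the two ends of the path at M06-2X/6-311+G(d,p)//B3LYP-D3(BJ)/def2-SVP in the gas phase.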